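Which bonds change in this step, and what can be said about its barrier?

Start with the groups around the reacting atoms, as they stand in the reaction as drawn: `CC(C)(C)c1cccc[c:6]1-[c:1]1[n:8][o:2][c:4](=O)[o:5]1>>CC(C)(C)c1cccc[c:6]1[N:8]=[C:1]=[O:5].O=[C:4]=[O:2]`. C6 is a carbon of a benzene ring, and it carries the heterocycle through C1. The ring carbon next to C6 bears a tert-butyl group, and the other four ring positions carry hydrogen. The heterocycle has five ring atoms, linked in the order C1, N8, O2, C4, O5, and closed from O5 back to C1. C1 has no hydrogen: it bears the benzene ring, N8 and O5. N8 has only its two ring neighbours. C4 stands between O2 and O5 and also bears a carbonyl oxygen, which has no label and keeps its double bond.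

The step drawn here, read from left to right, is a loss of carbon dioxide from a dioxazolone to an isocyanate (the Lossen type).

Now the changes, bond by bond. Three bonds break: C6-C1, which ties the benzene ring to the heterocycle, and N8-O2 and C4-O5, which both lie inside the heterocycle. One new bond forms, C6-N8, and the benzene ring now carries nitrogen at C6. C1-O5 rises to a double bond, and O2-C4 rises to a double bond. The heterocycle is gone, and two molecules stand in its place. One is the isocyanate `CC(C)(C)c1cccc[c:6]1[N:8]=[C:1]=[O:5]`, in which C1 is doubly bonded to both N8 and O5. The other is `O=[C:4]=[O:2]`, in which C4 is doubly bonded to both its oxygens. The tert-butyl group takes part in none of these changes and stays on its ring carbon next to C6.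

Counted from the reactant at its lowest located minimum: electronic energies, gas phase, geometries from B3LYP-D3(BJ)/def2-SVP throughout. This step's barrier is 36.8 kcal/mol at B3LYP/def2-SVP and 36.2 kcal/mol at B3LYP-D3(BJ)/def2-SVP: it moves by -0.6 kcal/mol. In its class, 132 steps computed alike, the same change comes to -0.3 kcal/mol in the median and to between -0.5 kcal/mol and -0.1 kcal/mol in eight of ten: this step lies under the lower end of that span. What to allow for on a next step of this class computed alike: 0.2 kcal/mol around the barrier at B3LYP/def2-SVP with the class's median added, as in eight of ten or more of these steps. For this step the sum did not come within the allowance: 36.5 kcal/mol, 0.3 kcal/mol from its barrier at B3LYP-D3(BJ)/def2-SVP.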